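Look at the two reactants as drawn, `F[C:7]1=[CH:3][C@@H:5]2[CH:8]=[CH:6][C@H:2]1O2` and `CC(C)(C)[C:7]1=[CH:3][C@@H:5]2[CH:8]=[CH:6][C@H:2]1O2`. What do you see? An oxygen bridge joins C2 and C5, a double bond links C6 and C8, and a second double bond links C3 and C7. Where does the change sit? On C7: the fluoro member carries a fluorine there, the tert-butyl member a tert-butyl group, and nothing else differs. Now read the reaction, `F[C:7]1=[CH:3][C@H:5]2O[C@@H:2]1[CH:6]=[CH:8]2>>F[C:7]#[CH:3].o1[cH:5][cH:8][cH:6][cH:2]1`. Two bonds break, C5-C3 and C2-C7, and the bicycle falls apart into furan and an alkyne. You see that the group stands on an atom that loses a bond, and it ends on an alkyne carbon.

What would you make of that from the structures alone? The forecaster reasoned that fluorine would sit badly on a linear alkyne carbon, with lone-pair repulsion against the triple bond. It expected that cost to raise the transition state of the fluoro member. The forecaster thought that the inductive pull of fluorine would do nothing to help C2-C7 loosen. For the tert-butyl group it expected the reverse: relief as the bicycle opens, comfort on the linear carbon and mild electron donation into the weakening bond. The forecaster concluded that the tert-butyl member would have the lower barrier, and it guessed how wide the gap would be.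

Barriers are counted from the reactant at its lowest located minimum; unless something else is named they are given in electronic energy, in the gas phase, at ωB97M-V/def2-TZVP//B3LYP-D3(BJ)/def2-SVP. On the direction of the effect, the blind forecast that the tert-butyl member would have the lower barrier holds: the barrier in electronic energy above the reactant at its lowest located minimum at ωB97M-V/def2-TZVP//B3LYP-D3(BJ)/def2-SVP in the gas phase for the tert-butyl member, 41.6 kcal/mol, is lower than that for the fluoro member, 50.0 kcal/mol. As for the size, the blind forecast of 4.0 kcal/mol for the gap by which the tert-butyl member would lie below the other, both barriers taken in electronic energy above the reactant at its lowest located minimum at ωB97M-V/def2-TZVP//B3LYP-D3(BJ)/def2-SVP in the gas phase, came out 4.4 kcal/mol too small. Read from one member to the other, the barrier in electronic energy above the reactant at its lowest located minimum at ωB97M-V/def2-TZVP//B3LYP-D3(BJ)/def2-SVP in the gas phase of the tert-butyl member lies 8.4 kcal/mol below that of the fluoro member. For comparison, the barrier in electronic energy above the reactant at its lowest located minimum at B3LYP-D3(BJ)/def2-SVP in the gas phase for the tert-butyl member, 36.0 kcal/mol, is lower than that for the fluoro member, 43.5 kcal/mol.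

Now go to the transition states. Which bond do you ask about? Take C2-C7, the one at the atom that carries the group. C2-C7 at the transition state of the tert-butyl member, 2.23 Å, is longer than that bond at the transition state of the fluoro member, 2.00 Å. The bond orders are of Wiberg's kind, in the IAO basis, at B3LYP-D3(BJ)/def2-SVP, and on that measure the share of its change in bond order that C2-C7 has made at the transition state of the tert-butyl member, 62%, is larger than that at the transition state of the fluoro member, 55%. Then take C5-C3, the other bond that breaks: the share of its change in bond order that C5-C3 has made at the transition state of the tert-butyl member, 57%, is smaller than that at the transition state of the fluoro member, 70%.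

How do the two bonds stand within each member? In the fluoro member, C5-C3 is further along than C2-C7 at the transition state of the fluoro member, and the transition state of the fluoro member is late. For the other member, the transition state of the tert-butyl member is central. Where does the step end? The reaction energy in electronic energy between the separate, relaxed molecules of the two sides at ωB97M-V/def2-TZVP//B3LYP-D3(BJ)/def2-SVP in the gas phase for the fluoro member, 26.9 kcal/mol, is higher than that for the tert-butyl member, 13.6 kcal/mol.

What about the length of C5-C3? C5-C3 at the transition state of the tert-butyl member, 2.09 Å, is shorter than that bond at the transition state of the fluoro member, 2.42 Å. And does the C5-C3 distance at the transition state go along with the barrier?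

In this pair the lower barrier in electronic energy above the reactant at its lowest located minimum at ωB97M-V/def2-TZVP//B3LYP-D3(BJ)/def2-SVP in the gas phase goes with the shorter C5-C3 distance at the transition state.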